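Start from the drawing: `[CH:4]#[N+:6][NH-:3].CN(C)C(=O)[C:2](C)=[CH2:9]>>CN(C)C(=O)[C@:2]1(C)[CH:4]=[N:6][NH:3][CH2:9]1`. The step drawn here, read from left to right, is a 1,3-dipolar cycloaddition of a nitrile imine to an alkene. In the nitrile imine, C4 carries one hydrogen and a triple bond to N6. N6 bears the formal plus charge and links to N3, which carries one hydrogen and the formal minus charge. On the alkene, C2 carries a methyl group and the carbonyl carbon of the dimethylamide group, and C9 is a methylene end. Two bonds form: C4-C2 forms between the hydrogen-bearing carbon of the nitrile imine and the substituted alkene carbon, and N3-C9 forms between the terminal nitrogen and the methylene end. C2-C9 drops to a single bond. C4-N6 is drawn triple on the left and double on the right. The product is neutral, with a five-membered ring of C2, C4, N6, N3 and C9. At the saddle point the reacting atoms form a ring of five atoms, and the arrangement is s-trans: the carbonyl oxygen lies on the side of its bond to C2 away from the double bond C2-C9. A barrier is counted from the separated molecules; one level serves throughout, B3LYP-D3(BJ)/def2-SVP, and the energies are electronic; every structure stays as optimised in the gas phase; a solvent model changes the energy alone. For this step a barrier of 4.4 kcal/mol in the gas phase stands beside one of 5.6 kcal/mol in a conductor-like polarizable continuum model of toluene: the change of medium shifts the barrier by +1.2 kcal/mol. Among the steps counted for the class, 217 in all, the barrier shifts by a median of +1.2 kcal/mol, in eight of ten steps by +0.8 kcal/mol to +1.7 kcal/mol; this step is one of the counted; it lies within that span. As for a further step of this class, the class's rule gives that step's barrier in the conductor-like model of toluene as the one in the gas phase plus 1.2 kcal/mol; the margin on that is 0.5 kcal/mol, the span's greatest distance from the median; the margin speaks of the shift alone and leaves open whether the continuum model is right. Put to this step, the rule gives 4.4 kcal/mol plus 1.2 kcal/mol, or 5.6 kcal/mol: to the tenth the barrier computed in the conductor-like model of toluene; the barrier in the gas phase, left as it is, lies 1.2 kcal/mol from the value computed in the conductor-like model of toluene.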